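At the reactant end of the path, before any bond has started to change, there is a single molecule, `CN(C)C(=O)[C@@H:5](C)[CH2:9][O:6][CH:2]=[O:1]`. The step as drawn runs `CN(C)C(=O)[C@@H:5](C)[CH2:9][O:6][CH:2]=[O:1]>>CN(C)C(=O)[C:5](C)=[CH2:9].[O:6]=[CH:2][OH:1]`. The step drawn here, read from left to right, is an ester pyrolysis (syn elimination of an acid from a carboxylic or carbonic ester).

What is the molecule at this end? It is a formate ester. O6 links the methylene carbon C9 to the formyl carbon C2, and C2 carries O1 as its carbonyl oxygen and one hydrogen of its own. C9 carries two hydrogens and is joined to C5. C5 is the stereocentre of the molecule: it bears H5, a methyl group, C9 and the carbonyl carbon of a dimethylamide group.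

What stands at the other end? Two molecules do. One is `[CH2:9]=[C:5](C)C(=O)N(C)C`, an unsaturated amide in which C5 and C9 are joined by a double bond. The methyl group and the dimethylamide group remain on C5, and C9 is now a methylene end. C5 carries no hydrogen here, and its stereocentre is gone. The other product is `[O:6]=[CH:2][OH:1]`, formic acid, which holds C2, O1, O6 and H5.

Which bonds change? Two bonds break, H5-C5 and C9-O6. One bond forms, H5-O1, and with it H5 passes from carbon C5 to oxygen O1. C5-C9 rises to a double bond. O6-C2 rises to a double bond, and C2-O1 drops to a single bond. C2 thus has a double bond to oxygen at both ends of the path, but to a different oxygen atom.

Which atoms make up the reacting set? Going round the changing bonds gives H5, O1, C2, O6, C9, C5 and back to H5: three carbon atoms, two oxygen atoms and one hydrogen. At the saddle point these reacting atoms form a ring of six atoms.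

What does the step bear at those atoms? C5 bears the methyl group and the dimethylamide group, so the hydrogen that moves stands on a carbon directly bonded to the amide carbonyl carbon. C9 bears only its two hydrogens besides C5 and O6. C2 bears only its one hydrogen besides its two oxygens. The nitrogen of the amide, with its two methyl groups, lies two bonds from C5, and no bond of the amide group is among those that change.

How far a bond has come means the share that it has made of its change in Wiberg bond order between the path's two ends; energies are electronic, at B3LYP-D3(BJ)/def2-SVP, in the gas phase, counted from the minimum at the reactant end of the path. 48.8 kcal/mol is the barrier, +12.4 kcal/mol the reaction energy. The saddle point has H5-O1 at 1.31 Å (bond order 0.37), H5-C5 at 1.32 Å (bond order 0.45) and C9-O6 at 2.01 Å (bond order 0.36).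

On the mean the three forming and breaking bonds have come 53% of their way at the saddle point; the 208 steps of its class computed alike show a median of 53%, eight of ten between 50% and 55%: this step lies inside that span. Cut in two at their median reaction energy, +8.8 kcal/mol, these steps stand so: the less uphill half has its saddle points at a median of 52%, the other half at 53%: within a point of each other: in this class the two halves do not part; this step is of the more uphill half. Taken class by class, 154 classes computed alike: the classes' saddle points lie at a median of 26% in the third with the most downhill median reaction energies (-108.0 kcal/mol to -35.0 kcal/mol), 39% in the middle third, 51% in the third at the uphill end (-10.0 kcal/mol to +38.3 kcal/mol); this step's class, at +8.8 kcal/mol, belongs to the last third; for related steps textbooks know this direction, the more downhill the earlier the saddle point, as the Hammond postulate. A next step of this step's class has 3 points to allow for around the class's median: eight of ten or more of its steps keep within that.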